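`N#C[C:5]1(C#N)[CH2:4][N:7]1c1cc(F)cc(F)c1`

Two cyano groups sit on C5 and a difluorophenyl ring sits on N7 in the reaction as drawn, `N#C[C:5]1(C#N)[CH2:4][N:7]1c1cc(F)cc(F)c1>>N#C[C-:5](C#N)[N+:7](c1cc(F)cc(F)c1)=[CH2:4]`. As drawn, from left to right, this step is a ring opening of an aziridine to an azomethine ylide.

The reactant is a three-membered ring of C5, C4 and N7. C5 is a quaternary carbon: its four bonds go to the two cyano carbons, to C4 and to N7. C4 is the methylene of the ring; it carries two hydrogens, and its only other neighbours are C5 and N7. N7 is a tertiary amine nitrogen with three single bonds, to C5, to C4 and to a carbon of the aryl ring. That ring carries its two fluorine atoms at the two positions meta to the nitrogen, with a hydrogen-bearing ring carbon between them. Every atom of the reactant is drawn without a formal charge.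

Between the two structures, the C5-C4 bond breaks, and it is the one bond of the step that is lost. No new pair of atoms becomes bonded. The N7-C4 bond rises to a double bond. The bond between the nitrogen and the dicyano carbon stands in both structures, drawn single on each side, and the cyano groups and the aryl ring are drawn unchanged.

The product is open-chained at the reacting atoms, with C4, N7 and C5 in a row. New in it are a terminal methylene at C4, doubly bonded to N7, a formal positive charge on N7, and a formal negative charge on C5, which now has three bonds and keeps both cyano groups.

On geometries from B3LYP-D3(BJ)/def2-SVP throughout: electronic energies in the gas phase, with barriers from the reactant at its lowest located minimum. The barrier of this step: 24.9 kcal/mol at B3LYP-D3(BJ)/def2-SVP; 33.3 kcal/mol at ωB97M-V/def2-TZVP; the move, +8.4 kcal/mol. Of its class 57 steps are computed alike: for them that move has a median of +8.1 kcal/mol, and eight of ten lie between +7.3 kcal/mol and +8.3 kcal/mol: this step lies over the upper end of that span. In eight of ten or more of these steps the class's median, added to the barrier at B3LYP-D3(BJ)/def2-SVP, gave the barrier at ωB97M-V/def2-TZVP to within 0.8 kcal/mol: on a next step of the class computed alike allow for that much. On this step itself 24.9 kcal/mol with the median added gives 33.0 kcal/mol, 0.3 kcal/mol from the 33.3 kcal/mol at ωB97M-V/def2-TZVP: within that allowance.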